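At the reactant end of the path stands the complex of two partners, a six-membered carbon ring bearing a dimethylamide group and ethene, with each bond as drawn on the left of `CN(C)C(=O)[C:5]1=[CH:9][CH2:12][CH2:4][CH:3]=[CH:11]1.[CH2:10]=[CH2:13]>>CN(C)C(=O)[c:5]1[cH:9][cH:12][cH:4][cH:3][cH:11]1.[CH3:10][CH3:13]`.

The step drawn here, read from left to right, is a transfer of two hydrogens from a dihydroarene to an alkene, drawn as one step.

In the ring of the left-hand molecule, C5 carries the dimethylamide group and is double-bonded to C9, C3 is double-bonded to C11, and a single bond joins C11 to C5. Between these two double bonds stand C12 and C4, the two saturated ring carbons, which are bound to each other; C12 is also bound to C9, and C4 to C3. Each of the two holds a hydrogen that is named here after its carbon: H12 on C12 and H4 on C4. The ethene contributes C10 and C13, joined by a double bond.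

Reading the two sides of the drawing, two bonds break, H12-C12 and C4-H4, and two form, H12-C10 and H4-C13. C10-C13 drops to a single bond, which leaves ethane, and the ring on the right is a benzene ring with the dimethylamide group on C5. The drawing names the four bonds; the course of their change along the path is the open matter.

Energies are given in electronic energy at B3LYP-D3(BJ)/def2-SVP in the gas phase, unless something else is named, and a barrier is counted from the complex of the two partners. Throughout, the charges are IAO charges and the bond orders are of Wiberg's kind, in the IAO basis.

The atoms to watch are C12 and C4, which hold H12 and H4, and the ethene carbons C10 and C13. In the calculation, 50% into the stretch of the path in which the bonds change, the electronic energy at B3LYP-D3(BJ)/def2-SVP in the gas phase stands at 26.5 kcal/mol above the complex of the two partners; H12-C10 is 1.49 Å long (bond order 0.34), H4-C13 is 1.51 Å long (0.32), H12-C12 is 1.27 Å long (0.59), C4-H4 is 1.26 Å long (0.61).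

Where does the transition state lie? The transition state comes at 52% of the stretch of the path in which the bonds change. Judged by how far the bond changes have come, the transition state is early. The height of that saddle point is the barrier of the step, and the calculation finds a barrier in electronic energy above the complex of the two partners at B3LYP-D3(BJ)/def2-SVP in the gas phase that comes to 26.7 kcal/mol. Beside it stands a barrier in electronic energy above the complex of the two partners at ωB97M-V/def2-TZVP//B3LYP-D3(BJ)/def2-SVP in the gas phase that comes to 36.7 kcal/mol.

Which of the two new bonds has come further at the saddle point? H12-C10 and H4-C13 are about equally far along at the transition state. And the two bonds that break, H12-C12 and C4-H4? H12-C12 and C4-H4 are about equally far along at the transition state.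

Do the members of each pair change one after the other along the path, or together? Along the path H12-C12 and C4-H4 change together, and along the path H12-C10 and H4-C13 change together. Along the path the bonds change in one stage.

The atoms to look at next are again C10 and C13, the two carbons of the drawn double bond. Then, 73% into the stretch of the path in which the bonds change, the electronic energy at B3LYP-D3(BJ)/def2-SVP in the gas phase stands at 0.7 kcal/mol below the complex of the two partners; H12-C10 is 1.12 Å long (bond order 0.82), H4-C13 is 1.13 Å long (0.82), H12-C12 is 1.66 Å long (0.13), C4-H4 is 1.65 Å long (0.14).

At 73% of that stretch the path is not yet at its end: the energy there lies 42.8 kcal/mol above the minimum at the product end of the path. The calculation gives a reaction energy in electronic energy between the minima at the two ends of the path at B3LYP-D3(BJ)/def2-SVP in the gas phase that comes to -43.5 kcal/mol.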